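`C[SiH:6](C)[C@H:9]1[CH:5]=[CH:4][CH:1]=[C:8]1c1ncco1`

Question: what happens to the bonds of this substituted cyclopentadiene along the path of the step below, and how high is its barrier?

The dimethylsilyl group, with Si6, sits on the ring carbon C9, which also carries one hydrogen, and the oxazolyl group sits on the neighbouring ring carbon C8. Five carbons make up the ring. The step as drawn is `C[SiH:6](C)[C@H:9]1[CH:5]=[CH:4][CH:1]=[C:8]1c1ncco1>>C[SiH:6](C)[C@@:8]1(c2ncco2)[CH:9]=[CH:5][CH:4]=[CH:1]1`. As drawn, from left to right, this step is a [1,5]-sigmatropic shift of a silyl group around a cyclopentadiene ring. Si6-C8 forms and Si6-C9 breaks. C9-C5 rises to a double bond, C1-C4 rises to a double bond, C8-C1 drops to a single bond and C4-C5 drops to a single bond. In the product C8 carries both Si6 and the oxazolyl group.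

From the structures one would expect a single event. The forecaster expected the two silicon bonds to change together in one stage with no intermediate. It reasoned that the oxazolyl group would lose its conjugation with the ring in the product, and that the product should lie above the reactant in energy. The forecaster concluded that an uphill step of this kind should have a late transition state. It argued that silicon should bridge C9 and C8 readily, and that the uphill energy should raise the barrier somewhat. The forecaster guessed a figure for the barrier from these arguments.

The path itself comes from the calculation, where the level is B3LYP-D3(BJ)/def2-SVP in the gas phase and the energies are given in electronic energy, unless something else is named; a barrier is counted from the minimum at the reactant end of the path. The bond orders are of Wiberg's kind, in the IAO basis. The atom to look at is Si6, between C9 and C8: at 50% of the stretch of the path in which the bonds change the electronic energy at B3LYP-D3(BJ)/def2-SVP in the gas phase is 17.9 kcal/mol above the minimum at the reactant end of the path, with Si6-C8 at 2.26 Å (bond order 0.31), Si6-C9 at 2.20 Å (0.42).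

Where does the transition state lie? The transition state comes at 55% of the stretch of the path in which the bonds change. The blind forecast that the transition state would be late does not hold: judged by how far the bond changes have come, the transition state is central. The height of this saddle point is a barrier of 18.1 kcal/mol in electronic energy above the minimum at the reactant end of the path at B3LYP-D3(BJ)/def2-SVP in the gas phase. Beside it stands a barrier of 14.8 kcal/mol in electronic energy above the minimum at the reactant end of the path at ωB97M-V/def2-TZVP//B3LYP-D3(BJ)/def2-SVP in the gas phase. The blind forecast of 18.0 kcal/mol for the barrier in electronic energy above the minimum at the reactant end of the path at B3LYP-D3(BJ)/def2-SVP in the gas phase lies 0.1 kcal/mol under the calculated value and counts as a hit.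

Do Si6-C9 and Si6-C8 change together or one after the other? The blind forecast that the two bonds would change together along the path holds: along the path Si6-C9 and Si6-C8 change together. Si6-C9 reaches half of its change at 51% of the stretch of the path in which the bonds change, and Si6-C8 reaches half of its change at 53% of that stretch. Now the shape of the path. The blind forecast that the path would run in one stage holds: along the path the bonds change in one stage.

Again the eye goes to Si6, C8 and C9: at 75% of the stretch of the path in which the bonds change the electronic energy at B3LYP-D3(BJ)/def2-SVP in the gas phase is 15.1 kcal/mol above the minimum at the reactant end of the path, with Si6-C8 at 2.07 Å (bond order 0.56), Si6-C9 at 2.42 Å (0.16). At 75% of that stretch the path is not yet at its end: the energy there lies 6.1 kcal/mol above the minimum at the product end of the path. The calculation gives a reaction energy of 9.0 kcal/mol in electronic energy between the minima at the two ends of the path at B3LYP-D3(BJ)/def2-SVP in the gas phase.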